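Let us start with what is drawn on the board. The first molecule, `CC(=O)[C:7]#[N+:4][O-:2]`, carries an acetyl group on C7, and C7 is triply bonded to N4, which bears the formal positive charge next to the negatively charged O2. The second molecule, `[CH2:5]=[C:6](C)SC`, has a plain methylene end at C5, while C6 carries both a methyl group and a methylthio group. In the product `CS[C@:6]1(C)[CH2:5][C:7](C(C)=O)=[N:4][O:2]1` we see a ring of five atoms. C7-C5 forms and O2-C6 forms, C5-C6 drops to a single bond, C7-N4 drops to a double bond, and C6 ends up with four substituents that are not hydrogen.

What would one say without a computer? The forecaster reasoned that the acetyl group should make the nitrile oxide more electrophilic, and that this would pair well with an alkene bearing a sulfur lone pair. That pairing was expected to bring the barrier down. The forecaster thought that the full substitution at C6 would push it back up somewhat. For the reaction energy, the forecaster argued that two pi bonds would be traded for two sigma bonds, and that the product would keep its carbon-nitrogen double bond conjugated with the acetyl group. It expected a strongly negative value.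

Now we need a convention: energies are given in electronic energy at ωB97M-V/def2-TZVP//B3LYP-D3(BJ)/def2-SVP in the gas phase, unless something else is named, and a barrier is counted from the separated molecules. For the climb to the saddle point, where the reacting atoms form a ring of five atoms, we get a barrier of 7.2 kcal/mol in electronic energy above the separated molecules at ωB97M-V/def2-TZVP//B3LYP-D3(BJ)/def2-SVP in the gas phase. On this height, the blind forecast of 13.0 kcal/mol for the barrier in electronic energy above the separated molecules at ωB97M-V/def2-TZVP//B3LYP-D3(BJ)/def2-SVP in the gas phase was 5.8 kcal/mol too high. The blind forecast of -46.0 kcal/mol for the reaction energy in electronic energy between the separate, relaxed molecules of the two sides at ωB97M-V/def2-TZVP//B3LYP-D3(BJ)/def2-SVP in the gas phase was 11.0 kcal/mol too high.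

That barrier is one of several numbers for this saddle point. We write them side by side: with the saddle point and the minima on both sides kept as optimised at B3LYP-D3(BJ)/def2-SVP, the barrier in electronic energy above the separated molecules in the gas phase comes to 1.1 kcal/mol at B3LYP-D3(BJ)/def2-SVP, 5.9 kcal/mol at M06-2X/6-311+G(d,p), 4.8 kcal/mol at M06-2X/6-31G(d), 8.5 kcal/mol at ωB97X-D/def2-TZVP and 7.2 kcal/mol at ωB97M-V/def2-TZVP. Against the level of the geometry itself, in electronic energy in the gas phase, the change from B3LYP-D3(BJ)/def2-SVP to M06-2X/6-31G(d)//B3LYP-D3(BJ)/def2-SVP raises the barrier, counted from the separated molecules, by 3.7 kcal/mol. With the other basis, in electronic energy in the gas phase, the change from B3LYP-D3(BJ)/def2-SVP to M06-2X/6-311+G(d,p)//B3LYP-D3(BJ)/def2-SVP raises the barrier, counted from the separated molecules, by 4.8 kcal/mol. Next, in electronic energy in the gas phase, the change from B3LYP-D3(BJ)/def2-SVP to ωB97X-D/def2-TZVP//B3LYP-D3(BJ)/def2-SVP raises the barrier, counted from the separated molecules, by 7.4 kcal/mol.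

The medium comes at the end. Going from the gas phase to a conductor-like polarizable continuum model of toluene at B3LYP-D3(BJ)/def2-SVP, in electronic energy, moves the barrier, counted from the separated molecules, by 1.0 kcal/mol, which counts as about the same. Going from the gas phase to the SMD (solvation model based on density) continuum model of toluene at B3LYP-D3(BJ)/def2-SVP, in electronic energy, raises the barrier, counted from the separated molecules, by 1.5 kcal/mol. For acetonitrile, going from the gas phase to a conductor-like polarizable continuum model of acetonitrile at B3LYP-D3(BJ)/def2-SVP, in electronic energy, raises the barrier, counted from the separated molecules, by 1.8 kcal/mol. Finally, going from the gas phase to the SMD (solvation model based on density) continuum model of acetonitrile at B3LYP-D3(BJ)/def2-SVP, in electronic energy, raises the barrier, counted from the separated molecules, by 1.8 kcal/mol.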